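A: In `COc1cccc([C:1]#[N+:4][CH-:5][C:2](C(F)(F)F)=[CH2:6])c1>>COc1cccc([C:1]2=[N:4][CH:5]=[C:2](C(F)(F)F)[CH2:6]2)c1` the one bond to make is C1-C6, and no atom loses a neighbour. C2-C6 drops to a single bond, C5-C2 rises to a double bond, and C1-N4 is drawn triple on the left and double on the right.

B: And the formal charges?

A: On the left N4 carries a plus and C5 a minus; the right side has neither. C1-C6 closes a five-membered ring through N4, C5 and C2, with the trifluoromethyl group on C2 and the methoxyphenyl ring on C1.

A: As drawn, from left to right, this step is a 1,5-electrocyclisation of a C-vinyl nitrile ylide.

B: How high is the barrier, and how far does that number differ from level to level?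

A: The saddle point and the minima on both sides were optimised at B3LYP-D3(BJ)/def2-SVP in the gas phase, and every other level is a single point on those geometries. Unless something else is named, an energy here is an electronic energy at B3LYP-D3(BJ)/def2-SVP in the gas phase and a barrier is counted from the reactant at its lowest located minimum. The climb to the saddle point comes out as a 12.8 kcal/mol barrier at B3LYP-D3(BJ)/def2-SVP in the gas phase, in electronic energy, above the reactant at its lowest located minimum.

B: What do other basis sets give on those geometries?

A: The first single point gives an 11.6 kcal/mol barrier at B3LYP-D3(BJ)/6-31G(d)//B3LYP-D3(BJ)/def2-SVP in the gas phase, in electronic energy, above the reactant at its lowest located minimum. The next one gives an 11.2 kcal/mol barrier at B3LYP-D3(BJ)/def2-TZVP//B3LYP-D3(BJ)/def2-SVP in the gas phase, in electronic energy, above the reactant at its lowest located minimum.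

B: And other functionals?

A: The calculation continues with a 12.0 kcal/mol barrier at PBE0-D3(BJ)/def2-SVP//B3LYP-D3(BJ)/def2-SVP in the gas phase, in electronic energy, above the reactant at its lowest located minimum. A third functional enters with an 11.9 kcal/mol barrier at ωB97X-D/def2-SVP//B3LYP-D3(BJ)/def2-SVP in the gas phase, in electronic energy, above the reactant at its lowest located minimum. Its second basis set gives a 10.2 kcal/mol barrier at ωB97X-D/6-311+G(d,p)//B3LYP-D3(BJ)/def2-SVP in the gas phase, in electronic energy, above the reactant at its lowest located minimum.

B: Now the reaction energies, in the same sequence.

A: The level of the geometries gives a -44.0 kcal/mol reaction energy at B3LYP-D3(BJ)/def2-SVP in the gas phase, in electronic energy, between the reactant and the product, each at its lowest located minimum. Then comes a -46.0 kcal/mol reaction energy at B3LYP-D3(BJ)/6-31G(d)//B3LYP-D3(BJ)/def2-SVP in the gas phase, in electronic energy, between the reactant and the product, each at its lowest located minimum. The next entry is a -43.7 kcal/mol reaction energy at B3LYP-D3(BJ)/def2-TZVP//B3LYP-D3(BJ)/def2-SVP in the gas phase, in electronic energy, between the reactant and the product, each at its lowest located minimum. The second functional gives a -50.8 kcal/mol reaction energy at PBE0-D3(BJ)/def2-SVP//B3LYP-D3(BJ)/def2-SVP in the gas phase, in electronic energy, between the reactant and the product, each at its lowest located minimum. For the third functional there is a -52.6 kcal/mol reaction energy at ωB97X-D/def2-SVP//B3LYP-D3(BJ)/def2-SVP in the gas phase, in electronic energy, between the reactant and the product, each at its lowest located minimum. Its second basis set gives a -53.0 kcal/mol reaction energy at ωB97X-D/6-311+G(d,p)//B3LYP-D3(BJ)/def2-SVP in the gas phase, in electronic energy, between the reactant and the product, each at its lowest located minimum.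

B: Back to the barrier. How does each level stand against the level of the geometries?

A: From B3LYP-D3(BJ)/def2-SVP to B3LYP-D3(BJ)/6-31G(d)//B3LYP-D3(BJ)/def2-SVP the barrier, counted from the reactant at its lowest located minimum, falls by 1.2 kcal/mol; both barriers are in electronic energy in the gas phase.

B: The next basis set?

A: From B3LYP-D3(BJ)/def2-SVP to B3LYP-D3(BJ)/def2-TZVP//B3LYP-D3(BJ)/def2-SVP the barrier, counted from the reactant at its lowest located minimum, falls by 1.6 kcal/mol; both barriers are in electronic energy in the gas phase.

B: The second functional?

A: From B3LYP-D3(BJ)/def2-SVP to PBE0-D3(BJ)/def2-SVP//B3LYP-D3(BJ)/def2-SVP the barrier, counted from the reactant at its lowest located minimum, moves by 0.8 kcal/mol: the two values count as about the same; both barriers are in electronic energy in the gas phase.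

B: And the third, with each of its basis sets?

A: From B3LYP-D3(BJ)/def2-SVP to ωB97X-D/def2-SVP//B3LYP-D3(BJ)/def2-SVP the barrier, counted from the reactant at its lowest located minimum, moves by 0.9 kcal/mol: the two values count as about the same; both barriers are in electronic energy in the gas phase. For its second basis set, from B3LYP-D3(BJ)/def2-SVP to ωB97X-D/6-311+G(d,p)//B3LYP-D3(BJ)/def2-SVP the barrier, counted from the reactant at its lowest located minimum, falls by 2.6 kcal/mol; both barriers are in electronic energy in the gas phase.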